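The alkyne `FC(F)(F)c1cccc(C[C:5]#[CH:8])c1` has a terminal carbon, C8, that carries one hydrogen, while its neighbour C5 carries a methylene group leading to a benzene ring with a trifluoromethyl group in the meta position. In the borane `C1CO[BH:6]O1`, B6 carries the hydrogen H6 and two oxygen atoms, and these oxygen atoms belong to a ring closed by two methylene groups. The step as drawn is `FC(F)(F)c1cccc(C[C:5]#[CH:8])c1.C1CO[BH:6]O1>>FC(F)(F)c1cccc(C/[CH:5]=[CH:8]/[B:6]2OCCO2)c1`. As drawn, from left to right, this step is a hydroboration of an alkyne by a free monomeric borane, boron and hydrogen adding to one side over four centres. Boron ends up on C8 and the former H6 on C5: C8-B6 and C5-H6 are the two new bonds, B6-H6 breaks, and the product `FC(F)(F)c1cccc(C/[CH:5]=[CH:8]/[B:6]2OCCO2)c1` has a double bond between C5 and C8. The path between these structures has one saddle point, yet its barrier can be quoted as several numbers, all of them correct. How high is the barrier in a stated setting? What becomes of that value when the same structures are evaluated at other levels? And what does a continuum medium do to it? To fix the setting, energies are given in electronic energy at ωB97M-V/def2-TZVP//B3LYP-D3(BJ)/def2-SVP in the gas phase and a barrier is counted from the separated molecules, unless something else is named. For this saddle point, the calculation arrives at a barrier that comes to 32.3 kcal/mol in electronic energy above the separated molecules at ωB97M-V/def2-TZVP//B3LYP-D3(BJ)/def2-SVP in the gas phase. The level is the next thing to vary, with the geometries held constant: one set of structures, the saddle point and the minima on both sides as optimised at B3LYP-D3(BJ)/def2-SVP, gives a barrier in electronic energy above the separated molecules in the gas phase of 30.3 kcal/mol at B3LYP-D3(BJ)/def2-SVP, 32.1 kcal/mol at B3LYP-D3(BJ)/6-31G(d), 23.9 kcal/mol at PBE0-D3(BJ)/def2-SVP and 32.3 kcal/mol at ωB97M-V/def2-TZVP. Each of these values can then be set beside the one at the level of the geometries. For the first comparison, going from B3LYP-D3(BJ)/def2-SVP to B3LYP-D3(BJ)/6-31G(d)//B3LYP-D3(BJ)/def2-SVP, in electronic energy in the gas phase, raises the barrier, counted from the separated molecules, by 1.8 kcal/mol. For the second, going from B3LYP-D3(BJ)/def2-SVP to PBE0-D3(BJ)/def2-SVP//B3LYP-D3(BJ)/def2-SVP, in electronic energy in the gas phase, lowers the barrier, counted from the separated molecules, by 6.4 kcal/mol. The medium comes last, with two solvents and two continuum models for each. For the first solvent, the barrier, counted from the separated molecules, moves by 0.4 kcal/mol on the way from the gas phase into a conductor-like polarizable continuum model of acetonitrile, at B3LYP-D3(BJ)/def2-SVP, in electronic energy: the two values count as about the same; likewise, the barrier, counted from the separated molecules, moves by 0.1 kcal/mol on the way from the gas phase into the SMD (solvation model based on density) continuum model of acetonitrile, at B3LYP-D3(BJ)/def2-SVP, in electronic energy: the two values count as about the same. For the second solvent, the barrier, counted from the separated molecules, moves by 0.2 kcal/mol on the way from the gas phase into a conductor-like polarizable continuum model of toluene, at B3LYP-D3(BJ)/def2-SVP, in electronic energy: the two values count as about the same; likewise, the barrier, counted from the separated molecules, moves by 0.1 kcal/mol on the way from the gas phase into the SMD (solvation model based on density) continuum model of toluene, at B3LYP-D3(BJ)/def2-SVP, in electronic energy: the two values count as about the same. Where does the step lead? The path ends with a reaction energy that comes to -43.8 kcal/mol in electronic energy between the minima at the two ends of the path at B3LYP-D3(BJ)/def2-SVP in the gas phase. The step shows a reaction energy that comes to -43.0 kcal/mol in electronic energy between the minima at the two ends of the path at ωB97M-V/def2-TZVP//B3LYP-D3(BJ)/def2-SVP in the gas phase.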